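`CC(C)O[C@@H:8]1[C:5](C)=[CH:7][S:9]1>>CC(C)O/[CH:8]=[C:5](\C)[CH:7]=[S:9]`

`C[C:5]1=[CH:7][S:9][C@H:8]1c1cccnc1>>C/[C:5]([CH:7]=[S:9])=[CH:8]\c1cccnc1`

The pair shown is made of two reactions of a single class: from left to right as drawn, a four-electron ring opening of a 2H-thiete each time.

The single change between the two reactions is the group on C8: an isopropoxy group, bound through its oxygen, in the isopropoxy member, and a 3-pyridyl group, bound through a carbon of the pyridine ring, in the 3-pyridyl member. The atoms whose bonds change are the same four in both, so one description covers the pair.

The left-hand side of each reaction is a four-membered ring with one sulfur atom in it. Around that ring, S9 is bonded to C7 and C8, C5 is bonded to C7 and C8, and the double bond lies between C5 and C7. The right-hand side is an open chain running S9, C7, C5, C8.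

S9-C8 breaks, and that is the one bond lost; no new connection between atoms appears. S9-C7 rises to a double bond, C5-C8 rises to a double bond, and C7-C5 drops to a single bond.

The varied group sits directly on C8, an atom whose bonds change, on both sides: on the left-hand side C8 is the ring carbon bonded to S9, and on the right-hand side it is the chain end, doubly bonded to C5.

The four reaction energies are electronic energies, computed for the gas phase; a difference of 1.0 kcal/mol or less is too close to call; above that, the lower reaction energy is the more negative or less positive one; structures are not part of the comparison: reactants and products are those optimised at B3LYP-D3(BJ)/def2-SVP for both levels; a reaction energy is, for both members, the difference between the reactant and the product, each at its lowest located minimum, left-hand side subtracted from right-hand side.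

At B3LYP-D3(BJ)/def2-SVP the reaction energy of the isopropoxy member is -15.8 kcal/mol and that of the 3-pyridyl member -10.2 kcal/mol: a difference of 5.6 kcal/mol, and the isopropoxy member lies lower.

The isopropoxy member has a reaction energy of -9.6 kcal/mol at ωB97M-V/def2-TZVP, the 3-pyridyl member one of -2.6 kcal/mol: a difference of 7.0 kcal/mol, and the isopropoxy member lies lower.

The 3-pyridyl member's reaction energy less the isopropoxy member's equals the energy of an exchange on paper, in which the 3-pyridyl member's reaction runs forwards and the isopropoxy member's backwards.

The shifts from B3LYP-D3(BJ)/def2-SVP to ωB97M-V/def2-TZVP are +6.2 kcal/mol (the isopropoxy member) and +7.6 kcal/mol (the 3-pyridyl member); the difference between the two changes by 1.4 kcal/mol, from +5.6 kcal/mol to +7.0 kcal/mol.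

From 45 reactions of this class 54 pairs were formed and counted: signs aside, the median is 6.2 kcal/mol for a reaction energy's shift and 1.0 kcal/mol for a difference's change, and 1.8 kcal/mol bounds the change in eight pairs out of ten; 40 pairs can be ranked at B3LYP-D3(BJ)/def2-SVP, and at ωB97M-V/def2-TZVP the ranking is unchanged in 35, reversed in none and lost, as too close, in 5; this pair was itself counted.

On a further pair from this class, the difference at B3LYP-D3(BJ)/def2-SVP is kept as the estimate at ωB97M-V/def2-TZVP, with 1.8 kcal/mol either way covering eight cases out of ten; the ranking is kept in 35 of 40 ranked pairs; the 1.0 kcal/mol of a difference compares with 6.2 kcal/mol for a reaction energy on its own: at least double; the counts compare one setting with the other and give no verdict on either level.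

In this pair the difference changes by 1.4 kcal/mol, within the rule's 1.8 kcal/mol; at B3LYP-D3(BJ)/def2-SVP as at ωB97M-V/def2-TZVP, the lower reaction energy belongs to the isopropoxy member.

How often such an estimate holds was counted on some computed cases of the class; for further cases it may hold less often.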